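Question: how high is the barrier of the step below, and how many correct numbers can be quoted for that one saddle point?

The reactant is `COC(=O)C[C:3]1([C:6](=[O:5])[N-:1][Cl:8])CCC1`. N1 bears the negative charge and Cl8, and it is bonded to the carbonyl carbon C6, which carries O5. C6 is bonded to C3, a ring carbon with no hydrogen on it. C3 also carries a methylene group, and that methylene bears the methyl ester group. The reactant has one ring, of four carbon atoms.

The step as drawn is `COC(=O)C[C:3]1([C:6](=[O:5])[N-:1][Cl:8])CCC1>>COC(=O)C[C:3]1([N:1]=[C:6]=[O:5])CCC1.[Cl-:8]`. As drawn, from left to right, this step is a Hofmann rearrangement of an N-haloamide anion to an isocyanate and a halide ion. The new bond C3-N1 forms, C3-C6 breaks and N1-Cl8 breaks, and C6-N1 rises to a double bond. The chlorine leaves as chloride, and C3 ends up bonded to nitrogen in place of carbon. Two questions are open at this point: how high does the saddle point between these ends stand, and how far does that height move with the kind of energy, the level and the medium?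

Unless something else is named, an energy here is an electronic energy at ωB97M-V/def2-TZVP on geometries from B3LYP-D3(BJ)/ma-def2-SVP (with p functions on hydrogen) in a conductor-like polarizable continuum model of water and a barrier is counted from the reactant at its lowest located minimum; the geometries were optimised in that medium too. For the bare electronic energy, the calculation finds a barrier of 22.7 kcal/mol in electronic energy above the reactant at its lowest located minimum at ωB97M-V/def2-TZVP//B3LYP-D3(BJ)/ma-def2-SVP (with p functions on hydrogen) in a conductor-like polarizable continuum model of water.

What happens to that number as the kind of energy changes? With the zero-point term, the saddle point stands at a barrier of 21.0 kcal/mol in electronic energy with zero-point energy above the reactant at its lowest located minimum at ωB97M-V/def2-TZVP//B3LYP-D3(BJ)/ma-def2-SVP (with p functions on hydrogen) in a conductor-like polarizable continuum model of water. The enthalpy of activation is the difference in heat content between the saddle point and the reactant, thermal motion included. Its value here is a barrier of 21.2 kcal/mol in enthalpy above the reactant at its lowest located minimum at ωB97M-V/def2-TZVP//B3LYP-D3(BJ)/ma-def2-SVP (with p functions on hydrogen) in a conductor-like polarizable continuum model of water. The harmonic treatment of free energy brings a barrier of 20.4 kcal/mol in free energy (harmonic, 1 atm) above the reactant at its lowest located minimum at ωB97M-V/def2-TZVP//B3LYP-D3(BJ)/ma-def2-SVP (with p functions on hydrogen) in a conductor-like polarizable continuum model of water. Treating the low modes separately brings a barrier of 20.5 kcal/mol in free energy (low modes after Grimme, 1 atm) above the reactant at its lowest located minimum at ωB97M-V/def2-TZVP//B3LYP-D3(BJ)/ma-def2-SVP (with p functions on hydrogen) in a conductor-like polarizable continuum model of water. The other standard state brings a barrier of 20.4 kcal/mol in free energy (harmonic, 1 M) above the reactant at its lowest located minimum at ωB97M-V/def2-TZVP//B3LYP-D3(BJ)/ma-def2-SVP (with p functions on hydrogen) in a conductor-like polarizable continuum model of water. With that standard state and the low modes treated separately, the answer is a barrier of 20.5 kcal/mol in free energy (low modes after Grimme, 1 M) above the reactant at its lowest located minimum at ωB97M-V/def2-TZVP//B3LYP-D3(BJ)/ma-def2-SVP (with p functions on hydrogen) in a conductor-like polarizable continuum model of water.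

What do other levels give on the same geometries? The barrier in electronic energy above the reactant at its lowest located minimum in a conductor-like polarizable continuum model of water, always with the saddle point and the minima on both sides as optimised at B3LYP-D3(BJ)/ma-def2-SVP (with p functions on hydrogen), comes to 15.1 kcal/mol at B3LYP-D3(BJ)/ma-def2-SVP (with p functions on hydrogen), 16.6 kcal/mol at B3LYP-D3(BJ)/def2-TZVP, 20.5 kcal/mol at PBE0-D3(BJ)/def2-TZVP and 22.7 kcal/mol at ωB97M-V/def2-TZVP.

Last comes the medium, and going from the gas phase to a conductor-like polarizable continuum model of dichloromethane at B3LYP-D3(BJ)/ma-def2-SVP (with p functions on hydrogen), both on the geometries optimised in a conductor-like polarizable continuum model of water, in electronic energy, lowers the barrier, counted from the reactant at its lowest located minimum, by 6.8 kcal/mol. For a second medium, going from the gas phase to a conductor-like polarizable continuum model of acetonitrile at B3LYP-D3(BJ)/ma-def2-SVP (with p functions on hydrogen), both on the geometries optimised in a conductor-like polarizable continuum model of water, in electronic energy, lowers the barrier, counted from the reactant at its lowest located minimum, by 7.9 kcal/mol. And for a third, going from the gas phase to a conductor-like polarizable continuum model of water at B3LYP-D3(BJ)/ma-def2-SVP (with p functions on hydrogen), both on the geometries optimised in a conductor-like polarizable continuum model of water, in electronic energy, lowers the barrier, counted from the reactant at its lowest located minimum, by 8.1 kcal/mol.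

Where does the step lead? The step has a -48.4 kcal/mol reaction energy in electronic energy between the minima at the two ends of the path at B3LYP-D3(BJ)/ma-def2-SVP (with p functions on hydrogen) in a conductor-like polarizable continuum model of water. The calculation shows a -41.2 kcal/mol reaction energy in electronic energy between the minima at the two ends of the path at ωB97M-V/def2-TZVP//B3LYP-D3(BJ)/ma-def2-SVP (with p functions on hydrogen) in a conductor-like polarizable continuum model of water.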